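`[Au+:2]<-1(<-[C:6]2N(C=CN2C(C)C)C(C)C)<-[CH:4]#[C:1]1CN[C:5]([C@@H](CCC)CC(=C)C)=[O:3]`

The organic partner is a secondary amide whose nitrogen carries a methylene link to the alkyne carbon C1, and it sits on gold through the side of its terminal alkyne, C1 and C4 together: `[Au+:2]<-1(<-[C:6]2N(C=CN2C(C)C)C(C)C)<-[CH:4]#[C:1]1CN[C:5]([C@@H](CCC)CC(=C)C)=[O:3]>>[Au:2](<-[C:6]1N(C=CN1C(C)C)C(C)C)/[CH:4]=[C:1]1/[O:3][C:5]([C@H](CC(C)=C)CCC)=[NH+]C1`. Energies and structures were produced by OrbMol v2, a neural network potential. In the starting complex Au2 holds a diisopropyl imidazolylidene carbene. The acyl carbon C5 carries a branched chain with a propyl arm and a methallyl arm, and C5 bears the amide oxygen O3. The step is the closure of a five-membered ring by an amide oxygen on a gold-bound alkyne. As drawn, C1-O3 forms while Au2-C1 breaks. The whole is a singly charged cation, treated without a counterion.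

The forecaster saw the structures, the type of step, the method and a remark on the start, but no number. The forecaster took the carbene as a strong donor that left gold a little less electrophilic yet held the vinyl gold product well, and it set the isopropyl arms aside as too remote from the reacting ring to matter. It reasoned that gold on a terminal alkyne already leaned toward C4, leaving C1 the more positive carbon, and it made this slippage, with Au2-C1 stretching as gold settled onto C4, the main motion of the path. It judged the amide oxygen a good neutral nucleophile, with O3 already on the same side as the methylene link, so that closure asked little reorganisation beyond bending the alkyne, while the branched acyl chain added only slight crowding and dispersion contacts. It then followed the positive charge from gold onto an oxazolinium unit with a hydrogen on nitrogen, well stabilised even in the gas phase, and counted a new carbon-oxygen sigma bond and a strong gold-vinyl bond against the lost pi bonding, which made the step clearly downhill. From a downhill step with a good nucleophile it inferred an early saddle point and a modest barrier, with C1-O3 still long and Au2-C1 already stretched.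

OrbMol v2 aims to copy ωB97M-V/def2-TZVPD, and a small network taught at this level on similar steps corrected its electronic energies. The account runs from the side-on alkyne complex, over the saddle point, to the ring product with gold on C4. Gas-phase electronic energy is meant, measured from the starting minimum, save where noted. The computation gives a saddle point 11.2 kcal/mol above the start in electronic energy. The barrier is that of a single initial conformer. The guess for the barrier in electronic energy, 9.0 kcal/mol, turned out 2.2 kcal/mol too low. The step carries a barrier of 10.6 kcal/mol in free energy (298 K, one atmosphere, Grimme's treatment of low modes). Thermal terms come from the uncorrected potential. The second minimum sits 8.1 kcal/mol below the first in electronic energy, which leaves 19.3 kcal/mol in electronic energy for the reverse step. On end minus start in electronic energy the forecaster offered -16.0 kcal/mol, which is 7.9 kcal/mol too low. The free energy of the step at 298 K comes to -6.7 kcal/mol. Just this step of the cycle was computed. The new ring contains C1, O3, C5, the amide nitrogen and the methylene carbon, with C4 outside it and bonded to gold. At the top C1-O3 is 2.17 Å, at the finish 1.47 Å. On C1-O3 at the transition state the forecaster gave 2.05 Å, which is 0.12 Å too short. Au2-C1 is 2.29 Å at the outset, 2.61 Å at the top and 3.00 Å at the finish. On Au2-C1 at the saddle point the forecaster gave 2.60 Å, which is 0.01 Å too short. Au2-C4 goes from 2.22 Å at the outset to 2.11 Å at the top and to 2.04 Å at the finish. C4-C1 is 1.22 Å at the outset, 1.24 Å at the top and 1.31 Å at the finish, and O3-C5 is 1.23 Å at the outset, 1.23 Å at the top and 1.29 Å at the finish. With C6 as the carbene carbon, the angle C6-Au2-C4 is 175° at the top and 179° at the finish.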